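Consider the step drawn as `Clc1ccc([C:3]#[N+:1][S-:6])cc1.CC(C)(C)[C:2]#[CH:8]>>CC(C)(C)[c:2]1[s:6][n:1][c:3](-c2ccc(Cl)cc2)[cH:8]1`. What the drawing establishes is connectivity. In the first partner, C3 carries the chlorophenyl ring and is triply bonded to N1, which in turn carries S6; the formal charges are positive on N1 and negative on S6. In the second partner, C2 bears a tert-butyl group and C8 bears a single hydrogen, and these two carbons share the triple bond. Two bonds must form, C3-C8 and S6-C2. The tert-butyl group therefore ends up on the carbon bonded to sulfur, and the chlorophenyl ring stands on the carbon bonded to N1. The product `CC(C)(C)c1cc(-c2ccc(Cl)cc2)ns1` holds a five-membered ring.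

As drawn, from left to right, this step is a 1,3-dipolar cycloaddition of a nitrile sulfide to an alkyne.

The height of the barrier cannot be read off the drawing, and the energy of the step cannot either. The forecaster reasoned that a nitrile sulfide is a high-energy dipole with a small frontier orbital gap to a simple alkyne. Such a dipole should therefore add to the alkyne readily. Conjugation with the chlorophenyl ring and the tert-butyl group at C2 should raise the barrier only slightly. For the overall energy, the forecaster reasoned that two weak pi bonds would be traded for two sigma bonds and an aromatic ring. It expected the instability of the dipole to add to the energy released.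

Unless something else is named, an energy here is an electronic energy at ωB97M-V/def2-TZVP on geometries from B3LYP-D3(BJ)/def2-SVP in the gas phase, and a barrier is counted from the separated molecules. For this saddle point the calculation gives a barrier of 11.2 kcal/mol in electronic energy above the separated molecules at ωB97M-V/def2-TZVP//B3LYP-D3(BJ)/def2-SVP in the gas phase. The blind forecast of 11.0 kcal/mol for the barrier in electronic energy above the separated molecules at ωB97M-V/def2-TZVP//B3LYP-D3(BJ)/def2-SVP in the gas phase was 0.2 kcal/mol too low, which counts as a hit.

One saddle point can nevertheless be quoted with several numbers, all of them correct for what they state. Next comes the level of theory. With the saddle point and the minima on both sides kept as optimised at B3LYP-D3(BJ)/def2-SVP, the barrier in electronic energy above the separated molecules in the gas phase comes to 6.4 kcal/mol at B3LYP-D3(BJ)/def2-SVP, 10.7 kcal/mol at M06-2X/6-31G(d), 8.5 kcal/mol at PBE0-D3(BJ)/def2-TZVP, 13.4 kcal/mol at ωB97X-D/def2-TZVP and 11.2 kcal/mol at ωB97M-V/def2-TZVP. Three shifts belong to this comparison. Going from B3LYP-D3(BJ)/def2-SVP to M06-2X/6-31G(d)//B3LYP-D3(BJ)/def2-SVP, in electronic energy in the gas phase, raises the barrier, counted from the separated molecules, by 4.3 kcal/mol. Likewise, going from B3LYP-D3(BJ)/def2-SVP to PBE0-D3(BJ)/def2-TZVP//B3LYP-D3(BJ)/def2-SVP, in electronic energy in the gas phase, raises the barrier, counted from the separated molecules, by 2.1 kcal/mol. In the same way, going from B3LYP-D3(BJ)/def2-SVP to ωB97X-D/def2-TZVP//B3LYP-D3(BJ)/def2-SVP, in electronic energy in the gas phase, raises the barrier, counted from the separated molecules, by 6.9 kcal/mol.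

The continuum media come last. Going from the gas phase to a conductor-like polarizable continuum model of toluene at B3LYP-D3(BJ)/def2-SVP, in electronic energy, raises the barrier, counted from the separated molecules, by 1.4 kcal/mol, and going from the gas phase to the SMD (solvation model based on density) continuum model of toluene at B3LYP-D3(BJ)/def2-SVP, in electronic energy, raises the barrier, counted from the separated molecules, by 2.5 kcal/mol. In the remaining pair of models, going from the gas phase to a conductor-like polarizable continuum model of acetonitrile at B3LYP-D3(BJ)/def2-SVP, in electronic energy, raises the barrier, counted from the separated molecules, by 2.6 kcal/mol, and going from the gas phase to the SMD (solvation model based on density) continuum model of acetonitrile at B3LYP-D3(BJ)/def2-SVP, in electronic energy, raises the barrier, counted from the separated molecules, by 3.2 kcal/mol.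

Where the step leads is the final question. The step has a reaction energy of -81.2 kcal/mol in electronic energy between the minima at the two ends of the path at ωB97M-V/def2-TZVP//B3LYP-D3(BJ)/def2-SVP in the gas phase. The same path has a reaction energy of -73.7 kcal/mol in electronic energy between the minima at the two ends of the path at B3LYP-D3(BJ)/def2-SVP in the gas phase. The step shows a reaction energy of -87.1 kcal/mol in electronic energy between the separate, relaxed molecules of the two sides at ωB97M-V/def2-TZVP//B3LYP-D3(BJ)/def2-SVP in the gas phase. The blind forecast of -72.0 kcal/mol for the reaction energy in electronic energy between the separate, relaxed molecules of the two sides at ωB97M-V/def2-TZVP//B3LYP-D3(BJ)/def2-SVP in the gas phase was 15.1 kcal/mol too high.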